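`C[C:2](C)([S@+:6]([CH2-:4])[C:7](F)(F)F)[CH3:3]`

H3-C4, H3-C3 and C2-S6 are the bonds to be made and broken; keep all three in view as you read this reaction: `C[C:2](C)([S@+:6]([CH2-:4])[C:7](F)(F)F)[CH3:3]>>F[C:7](F)(F)[S:6][CH3:4].C[C:2](C)=[CH2:3]`. As drawn, from left to right, this step is an alpha',beta elimination of a free sulfonium ylide over five centres, the ylide carbon taking the beta hydrogen, giving an alkene and a sulfide. What do you have on the left? It is a single molecule, the ylide `[CH2-:4][S@@+:6]([C:2](C)(C)[CH3:3])[C:7](F)(F)F`, whose sulfur S6 carries the positive charge and three carbons. C4 is a methylene carbon with the negative charge, C7 is the carbon of the trifluoromethyl group, and C2 is the central carbon of a tert-butyl group. Where is the hydrogen H3? It sits on C3, one of the three methyl carbons on C2. What is new on the right? H3-C4 forms, making C4 a methyl carbon on the neutral sulfur of the sulfide `[CH3:4][S:6][C:7](F)(F)F`. H3-C3 and C2-S6 break, and C3-C2 rises to a double bond in the alkene `[CH2:3]=[C:2](C)C`, where C3 is a methylene end and C2 bears two methyl groups. At the saddle point, C2, C3, H3, C4 and S6 form a ring of five atoms, and C7 lies outside it. Electronic energies in the gas phase, barriers from the reactant at its lowest located minimum; both levels on geometries from B3LYP-D3(BJ)/def2-SVP. The barrier of this step: 10.7 kcal/mol at B3LYP-D3(BJ)/def2-SVP; 14.2 kcal/mol at B3LYP-D3(BJ)/def2-TZVP; the move, +3.5 kcal/mol. In its class 62 steps are computed alike, median move +3.5 kcal/mol; eight of ten of those steps lie between +3.1 kcal/mol and +4.0 kcal/mol: this step lies inside that span. For a next step computed alike, put the B3LYP-D3(BJ)/def2-TZVP barrier at the B3LYP-D3(BJ)/def2-SVP barrier plus the class's median, allowance 0.5 kcal/mol: eight of ten or more of the counted steps lay inside. Left as it stands, this step's 10.7 kcal/mol at B3LYP-D3(BJ)/def2-SVP lies 3.5 kcal/mol from its barrier at B3LYP-D3(BJ)/def2-TZVP; once the median is added the distance is 0.0 kcal/mol (the sum: 14.2 kcal/mol): within the allowance. This step belongs to the 62 steps counted.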